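`CS[C:1](=[S:9])[O:8][c:6]1ccccc1-c1ccc(Br)cc1>>CS[C:1]([S:9][c:6]1ccccc1-c1ccc(Br)cc1)=[O:8]`

`COc1cccc[c:6]1[O:8][C:1](SC)=[S:9]>>COc1cccc[c:6]1[S:9][C:1](SC)=[O:8]`

Each of the two reactions drawn here, read from left to right, is a 1,3 shift of an aryl group from oxygen to sulfur in O-aryl thiono compounds.

Same in both reactions: a benzene ring is bonded through its carbon C6 to O8, O8 is bonded to C1, and C1 carries a double bond to S9 plus a methylsulfanyl group. That methylsulfanyl group stays on C1 from start to finish. Now the bond changes, identical for the two: C6-S9 forms and C6-O8 breaks, so the aryl ring ends up on S9. C1 keeps both of its neighbours, but the drawing changes their bonds: O8-C1 rises to a double bond and C1-S9 drops to a single bond.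

Now the one thing that differs. In the 4-bromophenyl member, the ring carbon directly next to C6 carries a second benzene ring, with bromine para to the link between the two rings. In the methoxy member, that same ring position carries a methoxy group instead. Note for later: the changed group sits next to C6, on a ring carbon that itself neither forms nor breaks a bond, and the reacting atoms O8, C1 and S9 lie further off.

Products as drawn: C1 is a carbonyl carbon, double-bonded to O8 and single-bonded to S9 and to the sulfur of the methylsulfanyl group. S9 links C1 to C6 of the ring, and the 4-bromophenyl or methoxy group remains on the neighbouring ring carbon.

The geometries come from B3LYP-D3(BJ)/def2-SVP for both kinds of energy, the harmonic frequencies from the same level; at 1.0 kcal/mol or less a gap counts as too close to call; either member's barrier starts from the reactant at its lowest located minimum; the level and the medium stay the same throughout: B3LYP-D3(BJ)/def2-SVP, in the gas phase; the free energies are for 298.15 K, each molecule taken as an ideal gas at 1 atm.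

In electronic energy, the 4-bromophenyl member has a barrier of 40.8 kcal/mol and the methoxy member one of 41.5 kcal/mol; with 0.7 kcal/mol between the two, the barriers are too close to call.

For the 4-bromophenyl member the barrier in free energy is 39.4 kcal/mol, for the methoxy member it is 40.6 kcal/mol; between the two lies a gap of 1.2 kcal/mol, the 4-bromophenyl member being the lower.

The barriers move by -1.4 kcal/mol for the 4-bromophenyl member and by -0.9 kcal/mol for the methoxy member between electronic energy and free energy; the gap, the methoxy member's barrier less the 4-bromophenyl member's, goes from +0.7 kcal/mol to +1.2 kcal/mol: a move of 0.5 kcal/mol.

For the 160 pairs counted in this class, which 145 reactions make up, a barrier's move has a median size of 1.4 kcal/mol, a gap's move one of 0.3 kcal/mol, and eight of ten gaps move by no more than 0.5 kcal/mol; of the 41 pairs with a called gap in electronic energy the order is the same in free energy for 29, the other way round for none and too close to call for 12; this pair is among those counted.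

With a further pair of the class in view, the gap in electronic energy carries over to free energy as it is, within 0.5 kcal/mol in eight cases of ten; against a gap's 0.3 kcal/mol, a barrier's own median move is 1.4 kcal/mol: twice as much or more; these numbers leave aside how near the harmonic treatment comes to the truth.

For this pair the gap's move is 0.5 kcal/mol: within the 0.5 kcal/mol that covers eight cases of ten; the order of the two is too close to call in electronic energy and called in free energy, with the 4-bromophenyl member the lower.

How often such an estimate holds was counted on some computed cases of the class; for further cases it may hold less often.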